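How can `[CH:1]#[N+:2][CH2-:8]` add across the triple bond of `COC(=O)c1ccc([C:4]#[CH:3])cc1`, and what barrier does each way of adding have?

In the carbon-nitrogen-carbon chain N2 carries the positive formal charge and stands between the two carbon ends. C1 is a methine carbon joined to N2 by a triple bond, and C8 is a methylene carbon with the negative formal charge. In the alkyne C3 is the terminal carbon and bears one hydrogen, while C4 bears the benzene ring. That ring carries a methyl ester group para to the alkyne.

Each end of the chain can bond to either alkyne carbon, so two orientations exist. Path 2 is drawn as `[CH:1]#[N+:2][CH2-:8].COC(=O)c1ccc([C:4]#[CH:3])cc1>>COC(=O)c1ccc([C:4]2=[CH:3][CH2:8][N:2]=[CH:1]2)cc1`. Here C1-C4 forms and C8-C3 forms. Path 1 is drawn as `[CH:1]#[N+:2][CH2-:8].COC(=O)c1ccc([C:4]#[CH:3])cc1>>COC(=O)c1ccc([C:4]2=[CH:3][CH:1]=[N:2][CH2:8]2)cc1`. Here C1-C3 forms and C8-C4 forms. Both products hold a five-membered ring. The aryl group stays on C4, and a double bond joins C3 and C4 in both. The carbon-nitrogen triple bond of the chain ends as a double bond in both rings. The products differ in what stands next to the aryl-bearing carbon: C1 on path 2, and the methylene carbon C8 on path 1.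

The forecaster reasoned that the ester would make the alkyne somewhat electron-poor. It reasoned that the filled orbital of the chain would govern the addition and, probably mistakenly, that this orbital would have its largest weight on C8 as the nucleophilic end; in this chain the largest weight and the nucleophilic end are usually placed at C1. The forecaster thought that the empty orbital of the alkyne would be polarized toward C3, away from the ring. Pairing C8 with C3 should therefore give the better stabilized transition state. On path 1 the supposedly weakly nucleophilic C1 would have to meet C3 and C8 would have to reach C4, an electronic mismatch on the forecaster's premise. The forecaster argued that path 1 would also bring the methylene end against the aryl-bearing carbon. The forecaster expected that path 2 would have the lower barrier.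

Energies enter here: barriers are counted from the separated molecules; unless something else is named they are given in electronic energy, in the gas phase, at ωB97M-V/def2-TZVP//B3LYP-D3(BJ)/def2-SVP. The blind forecast that path 2 would have the lower barrier does not hold: the barrier in electronic energy above the separated molecules at ωB97M-V/def2-TZVP//B3LYP-D3(BJ)/def2-SVP in the gas phase on path 2, 8.5 kcal/mol, and that on path 1, 8.0 kcal/mol, are about the same. Side by side, the barrier in electronic energy above the separated molecules at ωB97M-V/def2-TZVP//B3LYP-D3(BJ)/def2-SVP in the gas phase of path 1 and that of path 2 lie 0.5 kcal/mol apart, which counts as about the same. Path 1 and path 2 lie too close to name a winner.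

What do the transition states look like? At each one the two new bonds can be read from their lengths and from their bond orders, and bond orders are Wiberg bond orders in the IAO basis, at B3LYP-D3(BJ)/def2-SVP. Path 2 pairs C1 with C4 and C8 with C3. C1-C4 at the transition state of path 2, 2.55 Å, is longer than C8-C3, 2.37 Å. In bond order, C1-C4 stands at 15% of its change in bond order at the transition state of path 2, and C8-C3 stands at 23% of its change in bond order.

Path 1 pairs the same two ends the other way round, C1 with C3 and C8 with C4. C1-C3 at the transition state of path 1, 2.30 Å, is shorter than C8-C4, 2.62 Å. For these two bonds, C1-C3 stands at 23% of its change in bond order at the transition state of path 1, and C8-C4 stands at 15% of its change in bond order.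

Where do these structures stand on their paths? The transition state is early in both paths.

Both paths end in the ring products drawn above, and the overall energy change of each comes next: the reaction energy in electronic energy between the separate, relaxed molecules of the two sides at ωB97M-V/def2-TZVP//B3LYP-D3(BJ)/def2-SVP in the gas phase on path 2, -95.1 kcal/mol, and that on path 1, -96.0 kcal/mol, are about the same. A second pair of barriers remains: the barrier in electronic energy above the separated molecules at B3LYP-D3(BJ)/def2-SVP in the gas phase on path 1, 4.7 kcal/mol, is lower than that on path 2, 6.0 kcal/mol.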